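Student: When this ring loses carbon dioxide, what does "the barrier" mean, and how high is it?

Tutor: Let's begin with the drawing, `N#Cc1ccc(-c2ccc(-[c:5]3[n:1][s:9][c:2](=O)[o:6]3)s2)cc1>>N#Cc1ccc(-c2ccc([C:5]#[N+:1][S-:9])s2)cc1.O=[C:2]=[O:6]`. The five-membered ring contains C5, N1, S9, C2 and O6, in that order around the ring. C5 carries a thiophene ring, and that thiophene carries a phenyl ring with a cyano group opposite the point of attachment. N1 is the neighbour of C5 and is bonded to S9. C2 sits between S9 and O6 and carries the carbonyl oxygen. On the right of the arrow, the bonds C5-O6 and S9-C2 are gone. C2 and O6 appear in carbon dioxide with the carbonyl oxygen. C5, N1 and S9 form a chain on the thiophene ring, with C5-N1 drawn as a triple bond, a positive charge on N1 and a negative charge on S9.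

The step drawn here, read from left to right, is a loss of carbon dioxide from a 1,3,4-oxathiazol-2-one to a nitrile sulfide.

The forecaster reasoned that two bonds would have to lengthen at once and that the ring would lose its delocalization. The thiophene ring and the cyanophenyl group beyond it were expected to steady the developing dipole by conjugation, so the barrier should sit somewhat below that of an alkyl-substituted ring. The forecaster judged the nitrile sulfide to be a high-energy dipole. It expected carbon dioxide to repay some of the lost ring bonding and the products to end above the ring in electronic energy. Conjugation with the aryl system should keep that gap from growing.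

Now to your question about the word itself. One saddle point can be quoted as several correct numbers, so we have to fix the convention. Unless something else is named, an energy here is an electronic energy at ωB97M-V/def2-TZVP on geometries from B3LYP-D3(BJ)/def2-SVP in the gas phase, and a barrier is counted from the minimum at the reactant end of the path.

The climb from the ring to the saddle point comes out as a barrier of 42.8 kcal/mol in electronic energy above the minimum at the reactant end of the path at ωB97M-V/def2-TZVP//B3LYP-D3(BJ)/def2-SVP in the gas phase. For that climb, the blind forecast of 32.0 kcal/mol for the barrier in electronic energy above the minimum at the reactant end of the path at ωB97M-V/def2-TZVP//B3LYP-D3(BJ)/def2-SVP in the gas phase was 10.8 kcal/mol too low.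

Next, leave the structures alone and change only the method. Keeping the structures of the saddle point and of the minima on both sides as B3LYP-D3(BJ)/def2-SVP gave them, the barrier in electronic energy above the minimum at the reactant end of the path in the gas phase is 34.4 kcal/mol at B3LYP-D3(BJ)/def2-SVP, 34.0 kcal/mol at B3LYP-D3(BJ)/def2-TZVP, 41.7 kcal/mol at PBE0-D3(BJ)/def2-TZVP and 42.8 kcal/mol at ωB97M-V/def2-TZVP.

Two of these values can be read against the level that supplied the geometries. In electronic energy in the gas phase, the change from B3LYP-D3(BJ)/def2-SVP to B3LYP-D3(BJ)/def2-TZVP//B3LYP-D3(BJ)/def2-SVP moves the barrier, counted from the minimum at the reactant end of the path, by 0.4 kcal/mol, which counts as about the same. In electronic energy in the gas phase, the change from B3LYP-D3(BJ)/def2-SVP to PBE0-D3(BJ)/def2-TZVP//B3LYP-D3(BJ)/def2-SVP raises the barrier, counted from the minimum at the reactant end of the path, by 7.4 kcal/mol.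

Where does the step lead? The geometry's own level gives a reaction energy in electronic energy between the minima at the two ends of the path at B3LYP-D3(BJ)/def2-SVP in the gas phase that comes to 7.8 kcal/mol. The path ends with a reaction energy in electronic energy between the minima at the two ends of the path at ωB97M-V/def2-TZVP//B3LYP-D3(BJ)/def2-SVP in the gas phase that comes to 18.3 kcal/mol. The blind forecast of 6.0 kcal/mol for the reaction energy in electronic energy between the minima at the two ends of the path at ωB97M-V/def2-TZVP//B3LYP-D3(BJ)/def2-SVP in the gas phase was 12.3 kcal/mol too low.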